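I look at the drawing and nothing else: `COC[C:2](=[O:7])[CH2:1][B:3](OC)OC>>COC[C:2]([O:7][B:3](OC)OC)=[CH2:1]`.

The step drawn here, read from left to right, is a 1,3-shift of boron from carbon to oxygen in an alpha-boryl ketone.

The forecaster pictured boron sliding from the alpha carbon to the oxygen end of the carbonyl. B3, C1, C2 and O7 would form one cyclic arrangement at the transition state.

I check the atoms before going on. C1 is a methylene carbon between C2 and B3. C2 carries the carbonyl oxygen O7 and a methoxymethyl group. B3 carries two methoxy groups. In the product, B3 is bonded to O7, and C1 is a terminal methylene doubly bonded to C2. So B3-O7 forms and B3-C1 breaks. C1-C2 rises to a double bond. C2-O7 drops to a single bond. That is my list of changes, and I commit to it.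

Now the reasoning from those structures. The forecaster reasoned that the vacant p orbital on boron would accept a lone pair of O7 as the bond to C1 was released. The two methoxy groups should lower the Lewis acidity of boron, and that should raise the barrier. The forecaster argued that the strong new boron-oxygen bond would make the step clearly exothermic. The transition state should therefore not lie late, and the balanced geometry should place it in the centre. The forecaster expected the boron-carbon bond at that point to be stretched beyond its normal length but unbroken. The boron-oxygen bond should be partly formed. The forecaster assumed that both bonds would have come a comparable way. The forecaster concluded with a number for each of the two lengths and one for the barrier.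

I leave the reasoning there and open the calculation.

The saddle point comes with a single imaginary frequency of 502i cm-1. What stretches in that motion? B3-O7 makes up 37% of the stretching of the two forming and breaking bonds in the imaginary mode, and B3-C1 makes up 63% of the stretching of the two forming and breaking bonds in the imaginary mode.

I begin with the bond that goes. The calculation starts from B3-C1 at 1.59 Å at the reactant end of the path. On the saddle I find B3-C1 at 1.86 Å at the transition state. The forecast of 1.95 Å for B3-C1 came out 0.09 Å too long, which counts as a hit.

Now the new bond. The optimised structure on the far side has B3-O7 at 1.37 Å at the product end of the path. Going back along the path, I reach B3-O7 at 1.61 Å at the transition state. The forecast of 1.75 Å for B3-O7 came out 0.14 Å too long, which counts as a hit.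

Distances are settled, so I need a second measure. The bond orders are of Wiberg's kind, in the IAO basis and the charges are IAO charges, at B3LYP-D3(BJ)/def2-SVP. On the boron side the saddle has a B3-O7 bond order of 0.62 at the transition state and a B3-C1 bond order of 0.52. Around C2 I find a C1-C2 bond order of 1.33 and a C2-O7 bond order of 1.33.

How far has each boron bond come? B3-O7 stands at 57% of its change in bond order, and B3-C1 stands at 44% of its change in bond order. On average the two forming and breaking bonds stand at 51% of their change in bond order. The saddle also has a synchronicity of 0.88 at the transition state. The blind forecast that the transition state would be central holds: this is a central transition state. Along the path the bonds change in one stage.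

Charges come next, each atom beside itself. I set B3 with a charge of 0.50 e at the reactant end of the path beside B3 with a charge of 0.55 e at the transition state. For carbon I have C1 with a charge of -0.47 e at the reactant end of the path and C1 with a charge of -0.44 e at the transition state. Oxygen shows O7 with a charge of -0.42 e at the reactant end of the path and O7 with a charge of -0.41 e at the transition state.

One question remains: how high is the climb? Barriers are counted from the minimum at the reactant end of the path; unless something else is named they are given in free energy (harmonic, 1 atm), in the gas phase, at ωB97M-V/def2-TZVP//B3LYP-D3(BJ)/def2-SVP. The calculation gives a 26.0 kcal/mol barrier in free energy (harmonic, 1 atm) above the minimum at the reactant end of the path at ωB97M-V/def2-TZVP//B3LYP-D3(BJ)/def2-SVP in the gas phase. The blind forecast of 22.0 kcal/mol for the barrier in free energy (harmonic, 1 atm) above the minimum at the reactant end of the path at ωB97M-V/def2-TZVP//B3LYP-D3(BJ)/def2-SVP in the gas phase came out 4.0 kcal/mol too low.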